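`CC(=O)O/[CH:7]=[CH:8]\[CH:1]=[CH2:9].O=C[CH:3]=[CH2:2]`

Six carbon atoms, C9, C1, C8, C7, C3 and C2, make up the ring of reacting atoms at the saddle point, and every bond that changes lies in it. The diene `CC(=O)O/[CH:7]=[CH:8]\[CH:1]=[CH2:9]` supplies C9, C1, C8 and C7, with the acetoxy group on C7. The alkene `O=C[CH:3]=[CH2:2]` supplies C2 and C3, with the aldehyde group on C3. In the drawn reaction `CC(=O)O/[CH:7]=[CH:8]\[CH:1]=[CH2:9].O=C[CH:3]=[CH2:2]>>CC(=O)O[C@@H:7]1[CH:8]=[CH:1][CH2:9][CH2:2][C@@H:3]1C=O`, two bonds form, C9-C2 and C7-C3. C9-C1, C8-C7 and C2-C3 each drop to a single bond, and C1-C8 rises to a double bond. The product `CC(=O)O[C@@H:7]1[CH:8]=[CH:1][CH2:9][CH2:2][C@@H:3]1C=O` is a cyclohexene in which C7 and C3, the carbons bearing the two substituents, are neighbours and both are stereocentres. The diene reacts in its s-cis form, and the saddle point treated is the exo one.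

The saddle point and the minima on both sides were optimised at B3LYP-D3(BJ)/def2-SVP in the gas phase; every other level is a single point on those structures. What remains open is a matter of numbers. How high is the barrier at the level of the geometries? What does the dispersion term contribute to it? What does a change of level do to the barrier? As a convention, energies are given in electronic energy at B3LYP-D3(BJ)/def2-SVP in the gas phase, unless something else is named, and a barrier is counted from the separated molecules.

The shifts are taken before the barriers themselves. For the dispersion term the computed result is that at B3LYP-D3(BJ)/def2-SVP, in electronic energy, the D3(BJ) dispersion term lowers the barrier, counted from the separated molecules, by 10.4 kcal/mol. For the other level, going from B3LYP-D3(BJ)/def2-SVP to ωB97X-D/6-311+G(d,p)//B3LYP-D3(BJ)/def2-SVP, in electronic energy in the gas phase, raises the barrier, counted from the separated molecules, by 7.4 kcal/mol.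

The barriers themselves then stand side by side: keeping the structures of the saddle point and of the minima on both sides as B3LYP-D3(BJ)/def2-SVP gave them, the barrier in electronic energy above the separated molecules in the gas phase is 9.7 kcal/mol at B3LYP-D3(BJ)/def2-SVP, 20.0 kcal/mol at B3LYP/def2-SVP and 17.1 kcal/mol at ωB97X-D/6-311+G(d,p).

The reaction energies are taken in the same order of levels. The level of the geometries yields a reaction energy of -43.1 kcal/mol in electronic energy between the separate, relaxed molecules of the two sides at B3LYP-D3(BJ)/def2-SVP in the gas phase. With the dispersion term left out, the calculation finds a reaction energy of -34.2 kcal/mol in electronic energy between the separate, relaxed molecules of the two sides at B3LYP/def2-SVP//B3LYP-D3(BJ)/def2-SVP in the gas phase. The remaining single point has a reaction energy of -45.7 kcal/mol in electronic energy between the separate, relaxed molecules of the two sides at ωB97X-D/6-311+G(d,p)//B3LYP-D3(BJ)/def2-SVP in the gas phase.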